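`[F:7][C:3][F:5].O=[N+]([O-])c1cccc([C:1]#[C:4]c2ccccc2)c1>>O=[N+]([O-])c1cccc([C:1]2=[C:4](c3ccccc3)[C:3]2([F:7])[F:5])c1`

`[F:7][C:3][F:5].CC(C)(C)[C:1]#[C:4]c1ccccc1>>CC(C)(C)[C:1]1=[C:4](c2ccccc2)[C:3]1([F:7])[F:5]`

Taken from left to right as drawn, each of the two reactions is an addition of a singlet carbene to an alkyne (a cyclopropene forms).

The 3-nitrophenyl member and the tert-butyl member share their carbene, C3 with F7 and F5 on it, and both alkynes have a phenyl ring on C4. On the left-hand side of each member stand two separate molecules: that carbene and an alkyne, with the triple bond between C1 and C4. On the right-hand side stands one molecule, a cyclopropene. Its ring has three carbon atoms. These are C1, C3 and C4. The right-hand side has two bonds that the left-hand side does not have: C3-C1 forms and C3-C4 forms. C1-C4 is a triple bond on the left-hand side and a double bond on the right-hand side, with one of its three bonds gone. No other bond is gone.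

The one group that is changed stands on C1, an atom whose bonds change, on both sides of each reaction. In the 3-nitrophenyl member, C1 carries a benzene ring directly, and the nitro group stands in the meta position of that ring, away from the atoms whose bonds change. In the tert-butyl member, C1 carries a carbon atom directly, and that carbon bears three methyl groups.

Either member's reaction energy is a difference between the separate, relaxed molecules of the two sides: right-hand side less left-hand side; structures are not part of the comparison: reactants and products are those optimised at B3LYP-D3(BJ)/def2-SVP for both levels; the reaction energies compared are electronic ones, for the gas phase; lower means further towards the negative; at 1.0 kcal/mol or less apart, two reaction energies are too close to call.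

The reaction energies at M06-2X/def2-TZVP are -54.1 kcal/mol (the 3-nitrophenyl member) and -55.5 kcal/mol (the tert-butyl member): the tert-butyl member is lower in reaction energy by 1.4 kcal/mol.

The 3-nitrophenyl member's reaction energy at ωB97M-V/def2-TZVP amounts to -51.7 kcal/mol, the tert-butyl member's to -52.7 kcal/mol; with a difference of 1.0 kcal/mol no lower member is named.

Subtracting the 3-nitrophenyl member's reaction energy from the tert-butyl member's gives the energy of a formal exchange: the tert-butyl member's reaction forwards, the 3-nitrophenyl member's backwards.

From M06-2X/def2-TZVP to ωB97M-V/def2-TZVP, +2.4 kcal/mol is the shift of the 3-nitrophenyl member's reaction energy and +2.8 kcal/mol that of the tert-butyl member's; the difference reads -1.4 kcal/mol at M06-2X/def2-TZVP and -1.0 kcal/mol at ωB97M-V/def2-TZVP and so changes by 0.4 kcal/mol.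

For 249 counted pairs from 147 reactions of the class, the median sizes are 2.7 kcal/mol for the shift of a reaction energy and 0.1 kcal/mol for the change of a difference; in eight pairs out of ten the change stays at 0.2 kcal/mol or less; of 81 pairs with a lower member at M06-2X/def2-TZVP, that member is still the lower at ωB97M-V/def2-TZVP in 71, the other one in none, and the call is too close in 10; this pair was itself counted for the class.

Given a further pair from this class, take the difference at ωB97M-V/def2-TZVP to be its value at M06-2X/def2-TZVP: within 0.2 kcal/mol of that value eight times out of ten; in 71 of the 81 ranked pairs the lower member stays the same; one reaction energy alone shifts by 2.7 kcal/mol in the median, at least double the 0.1 kcal/mol of a difference; the 0.2 kcal/mol reflects how the differences scatter, not how accurate either level is.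

This pair: a change of 0.4 kcal/mol in the difference, outside the 0.2 kcal/mol that covers eight pairs in ten; and a ranking is possible at M06-2X/def2-TZVP (the tert-butyl member lower) but not at ωB97M-V/def2-TZVP.

How often such an estimate holds was counted on some computed cases of the class; for further cases it may hold less often.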